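In `O=C[O:5][CH:1]1C[CH2:2]1` the carbon C1 belongs to a three-membered carbon ring and carries two things beside its ring bonds: the hydrogen H1 and the oxygen O5 of a formate ester group; the ring neighbour C2 is a methylene carbon. The second ring methylene, unlabelled, links C1 and C2 on the other side. The product `O=C[O+:5]=[C-:1]C[CH3:2]` is an open chain. To reach it from the reactant as drawn, the ring bond C1-C2 breaks, the bond C1-H1 breaks, and the bond C2-H1 forms, which turns the methylene C2 into the methyl end of an ethyl group. C1 is left with only two neighbours, the remaining methylene and O5, and the drawing gives it a formal negative charge next to a formal positive charge on O5; O5-C1, drawn single in the reactant, rises to a double bond in the product. The formyl group on O5 appears unchanged on both sides. The whole change is `O=C[O:5][CH:1]1C[CH2:2]1>>O=C[O+:5]=[C-:1]C[CH3:2]`. At the saddle point the reacting atoms C1, C2 and H1 form a ring of three atoms, the hydrogen passing between two carbons that are themselves parting.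

The saddle point and the minima on both sides of it were optimised at B3LYP-D3(BJ)/def2-SVP, and every other level is a single point on those geometries. How high is the barrier at the geometry's own level, and how does the number move when the level changes? For the convention, barriers are counted from the minimum at the reactant end of the path; unless something else is named they are given in electronic energy, in the gas phase, at B3LYP-D3(BJ)/def2-SVP. The calculation gives a 64.0 kcal/mol barrier in electronic energy above the minimum at the reactant end of the path at B3LYP-D3(BJ)/def2-SVP in the gas phase. The product minimum lies at a reaction energy in electronic energy between the minima at the two ends of the path at B3LYP-D3(BJ)/def2-SVP in the gas phase that comes to 47.4 kcal/mol.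

What does the same method give once its dispersion correction is left out? The calculation then gives a 64.4 kcal/mol barrier in electronic energy above the minimum at the reactant end of the path at B3LYP/def2-SVP//B3LYP-D3(BJ)/def2-SVP in the gas phase, beside a reaction energy in electronic energy between the minima at the two ends of the path at B3LYP/def2-SVP//B3LYP-D3(BJ)/def2-SVP in the gas phase that comes to 46.9 kcal/mol. As for the shift, going from B3LYP-D3(BJ)/def2-SVP to B3LYP/def2-SVP//B3LYP-D3(BJ)/def2-SVP, in electronic energy in the gas phase, moves the barrier, counted from the minimum at the reactant end of the path, by 0.4 kcal/mol, which counts as about the same.

The remaining level differs from the geometry's own in both method and basis set. For it the calculation gives a 64.8 kcal/mol barrier in electronic energy above the minimum at the reactant end of the path at M06-2X/def2-TZVP//B3LYP-D3(BJ)/def2-SVP in the gas phase, beside a reaction energy in electronic energy between the minima at the two ends of the path at M06-2X/def2-TZVP//B3LYP-D3(BJ)/def2-SVP in the gas phase that comes to 49.9 kcal/mol. As for the shift of this level, going from B3LYP-D3(BJ)/def2-SVP to M06-2X/def2-TZVP//B3LYP-D3(BJ)/def2-SVP, in electronic energy in the gas phase, moves the barrier, counted from the minimum at the reactant end of the path, by 0.8 kcal/mol, which counts as about the same.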